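`O=C[C@]1(c2ccccc2)C[C@H:1]2[CH:4]=[CH:9][C@@H:6]1[C:7](=O)[O:3]2>>O=[C:7]=[O:3].O=C[C@]1(c2ccccc2)C[CH:1]=[CH:4][CH:9]=[CH:6]1`

`O=C[C@]1(Br)C[C@H:1]2[CH:4]=[CH:9][C@@H:6]1[C:7](=O)[O:3]2>>O=[C:7]=[O:3].O=C[C@]1(Br)C[CH:1]=[CH:4][CH:9]=[CH:6]1`

As drawn, from left to right, either reaction is a retro-Diels-Alder loss of carbon dioxide from the bicyclic adduct of a 2-pyrone and an alkene.

The single change between the two structures is one substituent: the phenyl member carries a phenyl group at the position where the bromo member carries a bromine atom. This substituent stands on a quaternary ring carbon that also bears a formyl group. Each reactant is a bicyclic lactone in which three two-atom bridges join the bridgehead carbons C1 and C6. The first bridge is the alkene unit of C4 and C9. The second is the lactone unit of C7 and O3, with a carbonyl oxygen on C7. The third is saturated and consists of the quaternary carbon, bonded to C6, and a methylene group, bonded to C1. In both members two bonds break, C6-C7 and C1-O3. C9-C4 drops to a single bond, while C6-C9 and C4-C1 each rise to a double bond, and O3-C7 also rises to a double bond. The changed substituent therefore stands one atom away from C6, which loses a bond, and the methylene group separates its carbon from C1. C7 and O3 leave with the carbonyl oxygen as carbon dioxide. The other product of each member is a six-membered carbon ring with two double bonds, and its quaternary carbon keeps the formyl group and the phenyl or bromo substituent.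

The barriers are given in electronic energy, in the gas phase; gaps of 1.0 kcal/mol or less are left uncalled; the two barriers have the same kind of zero: the reactant at its lowest located minimum; each structure is the one optimised at B3LYP-D3(BJ)/def2-SVP, whatever the level of its energy. The barriers at M06-2X/def2-TZVP are 38.8 kcal/mol for the phenyl member and 37.7 kcal/mol for the bromo member; between the two lies a gap of 1.1 kcal/mol, the bromo member being the lower. For the phenyl member the barrier at ωB97M-V/def2-TZVP is 38.1 kcal/mol, for the bromo member it is 37.1 kcal/mol, a gap of 1.0 kcal/mol: too close to call. The barriers move by -0.7 kcal/mol for the phenyl member and by -0.6 kcal/mol for the bromo member between M06-2X/def2-TZVP and ωB97M-V/def2-TZVP; the gap between the two, counted as the bromo member's barrier less the phenyl member's, changes from -1.1 kcal/mol to -1.0 kcal/mol, by 0.1 kcal/mol. Among 115 counted pairs that 117 reactions of the class form, a barrier's move has a median size of 0.5 kcal/mol, a gap's move one of 0.1 kcal/mol, and eight of ten gaps move by no more than 0.2 kcal/mol; taken over the 29 pairs whose gap is called at M06-2X/def2-TZVP: the same order at ωB97M-V/def2-TZVP in 20, the other order in none, too close to call in 9; this pair is among those counted. For a further pair of this class, the estimate of the gap at ωB97M-V/def2-TZVP is the gap at M06-2X/def2-TZVP, to within 0.2 kcal/mol in eight cases of ten; a single barrier is another matter: its median move, 0.5 kcal/mol, is at least twice the gap's, 0.1 kcal/mol; these numbers are on the change of level alone, not on how true either level is. This pair's gap moves by 0.1 kcal/mol, within the allowance of 0.2 kcal/mol; the order of the two is called at M06-2X/def2-TZVP and too close to call at ωB97M-V/def2-TZVP.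

How often such an estimate holds was counted on some computed cases of the class; for further cases it may hold less often.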